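The bonds to be made in `[CH:5]#[N+:9][NH-:1].FC(F)(F)[N:4]=[CH2:3]>>FC(F)(F)[N:4]1[CH:5]=[N:9][NH:1][CH2:3]1` are C5-N4 and N1-C3, and the drawing marks no bond as broken outright. C5-N9 is drawn triple on the left and double on the right. N4-C3 drops to a single bond. N9-N1 is drawn single on both sides. The step drawn here, read from left to right, is a 1,3-dipolar cycloaddition of a nitrile imine to an imine. Partner A is `[CH:5]#[N+:9][NH-:1]`, which bears N1, C5 and N9, and partner B is `[CH2:3]=[N:4]C(F)(F)F`, which bears C3 and N4. The ring of `FC(F)(F)[N:4]1[CH:5]=[N:9][NH:1][CH2:3]1` has five atoms, running N4, C5, N9, N1 and C3. Each new bond joins an end of partner A to an end of partner B: C5 meets the nitrogen, and N1 meets the carbon. The trifluoromethyl group stands on N4, and C3 is the methylene end of partner B. Partner A carries one hydrogen on C5 and one on N1. How long are the new bonds at the transition state, and how far has each one come? What does bending each partner cost, how high is the barrier, and where does the step end?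

The bond orders are of Wiberg's kind, in the IAO basis and the charges are IAO charges, at B3LYP-D3(BJ)/def2-SVP. The optimised structure has 2.27 Å for C5-N4 and 2.21 Å for N1-C3 at the transition state. The product end of the path has C5-N4 measuring 1.42 Å at the product end of the path and N1-C3 measuring 1.47 Å. In terms of bond order, the saddle point has C5-N4 with a bond order of 0.22 at the transition state and N1-C3 with a bond order of 0.30. Set against the whole path, C5-N4 stands at 21% of its change in bond order, and N1-C3 stands at 28% of its change in bond order. On average the two forming bonds stand at 25% of their change in bond order. The bonds already present in the drawing stand at C5-N9 with a bond order of 2.20, N4-C3 with a bond order of 1.63 and N9-N1 with a bond order of 1.42. Where on the path does this structure lie? This is an early transition state. Do the bonds change in a single sweep or in separate stages? Along the path the bonds change in one stage, with a synchronicity of 0.85 at the transition state.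

Which partner gives up electrons on the way to this structure? Partner A has given up 0.14 e of charge at the transition state, and partner B has taken up 0.14 e of charge at the transition state. Within partner A, C5 carries -0.19 e on C5 at the reactant end of the path and then -0.06 e on C5 at the transition state. N1 carries -0.42 e on N1 at the reactant end of the path and then -0.37 e on N1 at the transition state.

The question of cost needs a convention: the level is ωB97M-V/def2-TZVP//B3LYP-D3(BJ)/def2-SVP in the gas phase and the energies are given in electronic energy, unless something else is named; a barrier is counted from the complex of the two partners. For the bending of the two partners into their transition-state shapes, the electronic distortion energy of partner B at B3LYP-D3(BJ)/def2-SVP in the gas phase, 4.6 kcal/mol, is smaller than that of partner A, 12.1 kcal/mol. Against this cost stands an electronic interaction energy of -17.3 kcal/mol between the two distorted partners at the transition state at B3LYP-D3(BJ)/def2-SVP in the gas phase. For the height of the step, the calculation gives a barrier of 6.7 kcal/mol in electronic energy above the complex of the two partners at ωB97M-V/def2-TZVP//B3LYP-D3(BJ)/def2-SVP in the gas phase. The step ends with a reaction energy of -59.6 kcal/mol in electronic energy between the minima at the two ends of the path at ωB97M-V/def2-TZVP//B3LYP-D3(BJ)/def2-SVP in the gas phase.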